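Which bonds have to be made and which broken, by their atom labels, in `COC(=O)[N-:4]/[N+:3](C)=[N:8]/C.COC(=O)[CH:6]=[CH2:1]>>COC(=O)[N:4]1[N:3](C)[N:8](C)[CH2:1][C@@H:6]1C(=O)OC`? The step drawn here, read from left to right, is a 1,3-dipolar cycloaddition of an azimine to an alkene. You make two new bonds, N8-C1 and N4-C6. And what do you break? You sever no bond outright. N8-N3 is double on the left and drops to a single bond. C1-C6 is double on the left as well, and it also drops to a single bond.

What are the two molecules on the left? One is the azimine, a chain of three nitrogens running N4, N3, N8. N4 carries the formal negative charge and a methoxycarbonyl group, N3 carries the formal positive charge and a methyl group, and N8 carries a methyl group. The other is methyl acrylate. Its C1 is an unsubstituted methylene end, and its C6 bears one hydrogen and a methoxycarbonyl group.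

And what do you find on the right? You find one molecule, a saturated five-membered ring of three nitrogens and two carbons, with the ring atoms in the order N4, N3, N8, C1, C6. It has no formal charges, and each of its three nitrogens has three single bonds. Look at C6 in this ring: what does it hold? It holds a hydrogen, a methoxycarbonyl group, N4 and C1, four different substituents, and the drawing gives this stereocentre one definite configuration.

A reaction energy is the difference between the separate, relaxed molecules of the two sides; one set of geometries, optimised at B3LYP-D3(BJ)/def2-SVP, serves both levels; electronic energies in the gas phase are used throughout. At B3LYP/def2-SVP this step's reaction energy is -38.1 kcal/mol; at B3LYP-D3(BJ)/def2-SVP it is -46.7 kcal/mol; that is a shift of -8.6 kcal/mol. For this class (232 counted steps), the median shift is -9.4 kcal/mol and eight of ten fall between -10.9 kcal/mol and -7.8 kcal/mol; among those counted, this step lies inside that span. Given a further step of the class, the estimate of the reaction energy at B3LYP-D3(BJ)/def2-SVP is the value at B3LYP/def2-SVP less 9.4 kcal/mol, allowing 1.6 kcal/mol (how far the span above reaches from its median); that margin is on the change of level alone. This step by the rule: -38.1 kcal/mol less 9.4 kcal/mol comes to -47.5 kcal/mol; at B3LYP-D3(BJ)/def2-SVP the calculation gives -46.7 kcal/mol; the difference, 0.8 kcal/mol, is inside the margin.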